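`[CH2:9]([C:1]([NH:4][c:7]1sc2CN(C(=O)C)CCc2[c:6]1C([O:5]CC)=O)=[O:2])[CH:8](C)C`

How high is the barrier when this amide turns? Start at the ethyl group, pass through O5 to the ester carbon, and step onto C6 of the thiophene. The fused ring on that thiophene holds a nitrogen with an acetyl group, but our path leaves it behind. From C6 go to its neighbour C7, which is bonded to the ring sulfur and to N4. N4 carries H4 and C1, and C1 carries O2 and the branched chain that runs through C9 to C8. The moving part is the bond C1-N4. What happens here is a turn around the bond from carbon to nitrogen of an N-aryl amide. The atoms to keep in view are O2, H4, C7 and O5, and all the figures below have one origin. Both energies and geometries were produced by the neural network potential OrbMol v2.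

A forecaster worked first, given the kind of step, the drawing and a short note on the start, and no number. It read the start as the less favoured amide form, with H4 beside O2, C7 opposite O2 and the branched chain pushed toward the ring sulfur, which cost strain and lost an attractive contact between O2 and sulfur. It judged that the end, the normal form with the carbonyl oxygen near sulfur and the chain pointing away, would lie lower by what a simple secondary amide gains, plus something for the sulfur contact, the relief of crowding and better alignment of the amide with the ring. It reasoned that H4 could reach the ester next door in both forms and at the transition state, so this hydrogen bond held the ring orientation but largely cancelled in the energy difference. It saw the barrier pulled down by the higher starting form and by the electron-poor thiophene, which competed for the nitrogen lone pair, weakened the amide in the minimum and stabilised the twisted saddle. It pictured the axis losing its partial double bond and stretching at the saddle, with nitrogen somewhat pyramidal.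

OrbMol v2 approximates ωB97M-V/def2-TZVPD. Here is the answer to your question, energies first. Gas-phase electronic energy is meant, measured from the starting form. The turn faces an 11.8 kcal/mol barrier. One initial conformer lies behind the barrier. The end lies 6.0 kcal/mol below the start. That leaves 17.8 kcal/mol for the reverse step. The guess of 13.0 kcal/mol for the barrier ended up 1.2 kcal/mol too high, and the forecast of -5.5 kcal/mol for end minus start turned out 0.5 kcal/mol too high.

Now follow the atoms. H4 and C7 trade places: H4 is on the side of O2 before the turn, C7 after the turn. At the saddle point the torsion angle O2-C1-N4-H4 comes to 72°; it is about 10° before the turn and about 180° after the turn. Before the turn the dihedral angle O2-C1-N4-C7 is about 160°, at the transition state -65°, after the turn about 0°. At the transition state both groups on N4 lean toward O2, one on each face of the carbonyl plane. Next, look at the bond itself. Before the turn C1-N4 is 1.38 Å, at the saddle point 1.46 Å, after the turn 1.37 Å, and on the axis at the transition state the forecaster said 1.43 Å, which is 0.03 Å too short. C1-O2 is 1.21 Å before the turn, 1.20 Å at the saddle point and 1.22 Å after the turn. The sum of the three bond angles at N4 goes from 354° before the turn to about 345° at the saddle point and to 360° after the turn. Keep an eye on the ester as well. The distance H4···O5 reads 2.0 Å at the saddle, against 2.9 Å before the turn and 1.9 Å after the turn. The rest of the molecule takes part too. A turn about C7-N4 comes with the motion: the tilt about C7-N4, counted from flat, reads about 25° at the saddle point, against about 65° before the turn and about 0° after the turn. The guess that H4 would keep its hydrogen bond to the ester, and so fix the ring orientation, did not hold for the starting form. The group joined through C1-C9 turns as well: the torsion N4-C1-C9-C8 moves from about -110° before the turn to -178° at the saddle and to about 100° after the turn. Just one of the two paths over the top was computed.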